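I start with the drawing: `C[C:2]#[N+:10][CH-:5][C:8](CC#N)=[C:4](C)[CH3:1]>>C/[CH:2]=[N:10]/[CH:5]=[C:8](/CC#N)[C:4](C)=[CH2:1]`. C2 carries a methyl group and a triple bond to N10, and N10 bears the positive charge. C5 bears the negative charge and one hydrogen, and it links N10 to C8. C8 carries a methylene group with a cyano group on it, and a double bond joins C8 to C4. C4 carries two methyl groups, and C1 is one of them. H1 sits on C1. H1-C1 breaks and H1-C2 forms. C1-C4 rises to a double bond, C8-C5 rises to a double bond, C4-C8 drops to a single bond, and C2-N10 drops to a double bond. As drawn, from left to right, this step is a [1,6] shift of hydrogen from a methyl group, cis to the dipole on the far carbon of the vinyl group, to the nitrile carbon of a C-vinyl nitrile ylide, giving a 2-azatriene.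

I have three questions now. How high is the barrier? Which kind of energy do I quote it in? From where do I count it?

I take the plain case and fix the convention: what follows is electronic energy at ωB97M-V/def2-TZVP on geometries from B3LYP-D3(BJ)/def2-SVP in the gas phase, with each barrier counted from the reactant at its lowest located minimum, wherever nothing else is named. The calculation finds a 15.1 kcal/mol barrier in electronic energy above the reactant at its lowest located minimum at ωB97M-V/def2-TZVP//B3LYP-D3(BJ)/def2-SVP in the gas phase.

Now I go through the kinds of energy, one at a time. With the zero-point term I have a 12.9 kcal/mol barrier in electronic energy with zero-point energy above the reactant at its lowest located minimum at ωB97M-V/def2-TZVP//B3LYP-D3(BJ)/def2-SVP in the gas phase. Beside it, the barrier, counted from the reactant at its lowest located minimum, falls by 2.2 kcal/mol when electronic energy with zero-point energy takes the place of electronic energy at B3LYP-D3(BJ)/def2-SVP in the gas phase.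

Next I write down a 12.0 kcal/mol barrier in enthalpy above the reactant at its lowest located minimum at ωB97M-V/def2-TZVP//B3LYP-D3(BJ)/def2-SVP in the gas phase. Beside that, the barrier, counted from the reactant at its lowest located minimum, falls by 3.1 kcal/mol when enthalpy takes the place of electronic energy at B3LYP-D3(BJ)/def2-SVP in the gas phase.

Then free energy. The free energy of activation is the difference in free energy between the transition state and the reactant, at a given temperature and standard state. The harmonic treatment gives a 14.1 kcal/mol barrier in free energy (harmonic, 1 atm) above the reactant at its lowest located minimum at ωB97M-V/def2-TZVP//B3LYP-D3(BJ)/def2-SVP in the gas phase. The barrier, counted from the reactant at its lowest located minimum, moves by 1.0 kcal/mol when free energy (harmonic, 1 atm) takes the place of electronic energy at B3LYP-D3(BJ)/def2-SVP in the gas phase: the two values count as about the same.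

I turn to the low modes. Treating them after Grimme gives a 13.8 kcal/mol barrier in free energy (low modes after Grimme, 1 atm) above the reactant at its lowest located minimum at ωB97M-V/def2-TZVP//B3LYP-D3(BJ)/def2-SVP in the gas phase.

The standard state is the last term on my list. The harmonic count now stands at a 14.1 kcal/mol barrier in free energy (harmonic, 1 M) above the reactant at its lowest located minimum at ωB97M-V/def2-TZVP//B3LYP-D3(BJ)/def2-SVP in the gas phase. The Grimme count stands at a 13.8 kcal/mol barrier in free energy (low modes after Grimme, 1 M) above the reactant at its lowest located minimum at ωB97M-V/def2-TZVP//B3LYP-D3(BJ)/def2-SVP in the gas phase.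

That leaves the zero. The minimum at the reactant end of the path is a starting point of its own. Counted from there, I get a 13.1 kcal/mol barrier in electronic energy above the minimum at the reactant end of the path at ωB97M-V/def2-TZVP//B3LYP-D3(BJ)/def2-SVP in the gas phase.

Where does the step lead? C1 now ends in a methylene group, and the former H1 sits on C2.

The step has a reaction energy that comes to -20.0 kcal/mol in electronic energy between the minima at the two ends of the path at B3LYP-D3(BJ)/def2-SVP in the gas phase.

The path shows a reaction energy that comes to -26.4 kcal/mol in electronic energy between the minima at the two ends of the path at ωB97M-V/def2-TZVP//B3LYP-D3(BJ)/def2-SVP in the gas phase.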